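In the step `[H]/N=[C:4](/N)[O:1][C:9](C#C)=[CH2:2]>>[H]/N=[C:4](/N)[CH2:2][C:9](C#C)=[O:1]`, which bonds change between which atoms, how far and which way is its barrier corrected, and what margin belongs to a further step of its class?

The ring of atoms in which the bonds change is the ring of the reacting atoms at the saddle point, four atoms: C4, O1, C9 and C2. A class here gathers steps in which the same bonds change; in this step a carbon-carbon bond forms, a carbon-oxygen bond breaks, a carbon-oxygen single bond becomes a double bond and a carbon-carbon double bond becomes a single bond; its fellow members are steps that start from one molecule, from a public data set, recomputed here. Of a structure only the changing bonds, and which of them have an atom in common, decide on membership; 10 non-hydrogen atoms is the largest member's size.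

The reactant is one open chain. C4 carries a double bond to an imine nitrogen, which bears one hydrogen, a single bond to an amino group, and a single bond to O1. O1 is the oxygen bridging C4 and C9. C9 has three partners: O1, an ethynyl group and C2. Its double bond is to C2, a methylene end with two hydrogens. C4 and C2 are joined in the reactant through O1 and C9 alone. In the step, C4-C2 forms and C4-O1 breaks. C9-O1 rises to a double bond, and C9-C2 drops to a single bond. New in the product are the bond from C4 to C2 and the carbonyl group at C9, whose oxygen O1 is bonded to C9 alone. C2 now links C4 and C9, and C4 now bears the imine nitrogen, the amino group and C2.

In this class one molecule passes through the saddle point; level, geometries and harmonic frequencies: B3LYP-D3(BJ)/def2-SVP; an ideal gas, 298.15 K, 1 atm; barriers count from the minimum at the reactant end of the path. To reach a free energy of activation the electronic barrier is corrected for zero-point energy, for thermal enthalpy and, through minus the temperature times its change, for entropy. In free energy the barrier of this step reads 55.0 kcal/mol, in electronic energy 57.3 kcal/mol: they differ by the correction, -2.3 kcal/mol. The class is counted over 79 steps: their median correction is -1.8 kcal/mol, and four in five of them fall between -3.5 kcal/mol and -0.3 kcal/mol; the step told here lies inside that range. For a further step of the class: its electronic barrier less 1.8 kcal/mol, margin 1.7 kcal/mol: enough in at least four of five counted steps. The rule's answer for this step is 55.5 kcal/mol, the calculated barrier 55.0 kcal/mol; they part by 0.5 kcal/mol: inside the margin.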